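In the reaction as drawn, `O=[C:4]=[C:2](F)F.C[Si](C)(C)[C:6]#[CH:9]>>C[Si](C)(C)[C:6]1=[CH:9][C:4](=O)[C:2]1(F)F`, two fluorine atoms sit on C2, a trimethylsilyl group sits on C6, and a hydrogen atom sits on C9. As drawn, from left to right, this step is a [2+2] cycloaddition of a ketene with an alkyne to a cyclobutenone. The left side holds two molecules. One is difluoroketene, `O=[C:4]=[C:2](F)F`, whose carbonyl oxygen sits on C4, the central carbon of its two cumulated double bonds. The other is trimethylsilylacetylene, `[CH:9]#[C:6][Si](C)(C)C`, a terminal alkyne with C6 and C9 as its two triply bonded carbons. The right side holds a single molecule, `C[Si](C)(C)[C:6]1=[CH:9][C:4](=O)[C:2]1(F)F`, with every atom of both reactants included and a four-membered ring made of C2, C4, C9 and C6. Two bonds are new on the product side, C2-C6 and C4-C9. C2-C6 links the outer carbon of the ketene to the silyl-bearing alkyne carbon. C4-C9 links the central carbon of the ketene to the alkyne carbon that bears hydrogen. The drawing shows no bond gone entirely. C2-C4 drops to a single bond, and C9-C6 drops from a triple bond to a double bond. C2 is doubly bonded in the ketene and saturated in the product, and C4 is a ring ketone carbon there. A single level serves throughout, B3LYP-D3(BJ)/def2-SVP in the gas phase, for geometries and harmonic frequencies too; throughout this class two molecules become one; each reaction energy is the difference between the separate, relaxed molecules of the two sides: what the product side has, less what the reactant side has; 298.15 K, every species an ideal gas at 1 atm. In electronic energy the reaction energy is -68.7 kcal/mol, in free energy -53.0 kcal/mol: this step's correction comes to +15.7 kcal/mol. +12.8 kcal/mol is the entropy term by itself: two freely moving molecules have become one, which trades translation and rotation for vibration; beside the entropy term stands +2.9 kcal/mol of zero-point energy and thermal enthalpy. Whatever the class, over 22,021 computed steps in which two molecules become one, the largest with 28 non-hydrogen atoms, the correction has a median of +18.1 kcal/mol, and four in five lie between +16.1 kcal/mol and +19.7 kcal/mol; for a similar step of a class not counted here: add 18.1 kcal/mol to its electronic reaction energy; margin 2.0 kcal/mol. That count is mostly of cycloadditions, though, and a whole class of any kind can lie outside its margin, often at about 15 kcal/mol. Counting this class alone, 76 steps give a median correction of +15.9 kcal/mol, four in five between +15.0 kcal/mol and +17.3 kcal/mol; the step told here stands inside that range. Knowing the class sharpens the estimate: add 15.9 kcal/mol to the electronic reaction energy of a further step to reach the one in free energy, margin 1.4 kcal/mol, as far as that range reaches from the median; neither margin says how accurate a reaction energy is at this level: each measures the spread of the correction. This step by the coarser rule: -50.6 kcal/mol, against -53.0 kcal/mol from the calculation, a gap of 2.4 kcal/mol, outside that rule's margin of 2.0 kcal/mol. With the class known, -68.7 kcal/mol plus 15.9 kcal/mol comes to -52.8 kcal/mol, which leaves 0.2 kcal/mol to the computed -53.0 kcal/mol, inside the class's margin of 1.4 kcal/mol; on this step the class's rule is the closer of the two.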